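`C=CC[N+:4](=[CH2:6])[O-:9].C[Si](C)(C)[C:2]#[CH:8]`

The ring in which the bonds change has five atoms: C6, N4 and O9 from one molecule, C2 and C8 from the other, as drawn in `C=CC[N+:4](=[CH2:6])[O-:9].C[Si](C)(C)[C:2]#[CH:8]>>C=CC[N:4]1[CH2:6][C:2]([Si](C)(C)C)=[CH:8][O:9]1`. The first molecule is a nitrone. N4 carries a formal positive charge and O9 a formal negative charge; N4 is double-bonded to C6, a methylene end with two hydrogens, and singly bonded to O9. An allyl group sits on N4. The second molecule is an alkyne with a triple bond between C2 and C8. C2 bears a trimethylsilyl group, and C8 bears one hydrogen. Two bonds form: C6-C2 joins the methylene end of the nitrone to the silyl-bearing carbon of the alkyne, and O9-C8 joins the oxygen to the hydrogen-bearing carbon. No bond breaks as drawn. C6-N4 drops to a single bond, and C2-C8 drops to a double bond. The product is an uncharged ring of five atoms: N4 now has three single bonds, O9 has two, and C2 and C8 are the two carbons of its one ring double bond.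

We have computed 39 reactions of this reaction's class ourselves and counted them into a card (the numbers of one class's reactions, counted together); as drawn, each of them is a 1,3-dipolar cycloaddition of a nitrone to an alkyne; they all pair a nitrone with a terminal alkyne; of each the card counts the path that bonds the substituted carbon of the alkyne to the carbon end of the dipole. The level is ωB97M-V/def2-TZVP//B3LYP-D3(BJ)/def2-SVP in the gas phase, the energies are electronic, and a barrier counts from the separated molecules. The barriers on the card centre on a median of 11.8 kcal/mol and, for eight of ten, stay between 9.1 kcal/mol and 13.7 kcal/mol. The card's test on itself: each member is left out in turn and given the median of the others; the mean absolute error is 1.8 kcal/mol, and 62% of the estimates lie within two kcal/mol. For this reaction the estimate, the median of the other members, is 11.8 kcal/mol. For this reaction the calculation gives a barrier of 10.0 kcal/mol. Held against the range that eight in ten of the card's barriers fill, this barrier lies inside it. Estimate and calculation lie 1.8 kcal/mol apart, the estimate too high; on the mean the card errs by 1.8 kcal/mol, so this miss is about as large. At the saddle point, in eight of ten of the card's reactions C6-C2 measures between 2.16 Å and 2.26 Å; the card's estimate is 2.22 Å, the calculated length 2.24 Å; in eight of ten of the card's reactions O9-C8 measures between 1.98 Å and 2.12 Å; the card's estimate is 2.08 Å, the calculated length 2.04 Å.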